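`C[C:9]([CH:2]=[CH2:1])=[CH2:6].O=C[C:4](F)=[CH2:8]`

In both members, C4 of the dienophile `[CH2:8]=[C:4](F)C=O` carries a fluorine atom and a formyl group, and its partner C8 is a methylene end. The reaction of the methyl member is drawn as `C[C:9]([CH:2]=[CH2:1])=[CH2:6].O=C[C:4](F)=[CH2:8]>>C[C:9]1=[CH:2][CH2:1][CH2:8][C@:4](F)(C=O)[CH2:6]1`. The diene `[CH2:1]=[CH:2][C:9](=[CH2:6])C` has its methyl group on C9, an inner carbon bonded to C2 and C6. The other member has a methylsulfonyl group at that same place, in the diene `[CH2:1]=[CH:2][C:9](=[CH2:6])S(C)(=O)=O`. This group is the one change between the two reactions. It stands on an atom that forms no new bond, next to C6, which does form one. Two bonds form, C1-C8 and C6-C4, and a six-membered ring closes. C2-C9 rises to a double bond, while C1-C2, C9-C6 and C8-C4 each drop to a single bond.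

From the structures, the forecaster reasoned that the methyl group would act as a mild donor and would raise the filled frontier orbital of the diene. That rise should suit an electron-poor dienophile. The methylsulfonyl group was expected to act as a strong acceptor and to lower that orbital. Such a diene should lose its orbital pairing with an electron-poor dienophile. The forecaster concluded that the methyl member would have the lower barrier by a clear gap.

Energies are given in electronic energy at ωB97M-V/def2-TZVP//B3LYP-D3(BJ)/def2-SVP in the gas phase and a barrier is counted from the separated molecules, unless something else is named. The blind forecast that the methyl member would have the lower barrier does not hold: the barrier in electronic energy above the separated molecules at ωB97M-V/def2-TZVP//B3LYP-D3(BJ)/def2-SVP in the gas phase for the methyl member, 16.9 kcal/mol, is higher than that for the methylsulfonyl member, 14.3 kcal/mol. For the size of the gap, the blind forecast of 3.0 kcal/mol for the gap by which the methyl member would lie below the other, both barriers taken in electronic energy above the separated molecules at ωB97M-V/def2-TZVP//B3LYP-D3(BJ)/def2-SVP in the gas phase, came out 5.6 kcal/mol too large. In the calculation, the barrier in electronic energy above the separated molecules at ωB97M-V/def2-TZVP//B3LYP-D3(BJ)/def2-SVP in the gas phase of the methylsulfonyl member lies 2.6 kcal/mol below that of the methyl member.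

The next thing to examine is the pair of forming bonds at each transition state. The bond orders are of Wiberg's kind, in the IAO basis, at B3LYP-D3(BJ)/def2-SVP. The new bond at the atom next to the changed group is C6-C4, and the other new bond is C1-C8. At the transition state of the methyl member, C1-C8 is further along than C6-C4. At the transition state of the methylsulfonyl member, C6-C4 is less advanced than C1-C8. Across the pair, the two members are about the same in the mean share of their change in bond order that the two forming bonds have made, the share of its change in bond order that C1-C8 has made, the share of its change in bond order that C6-C4 has made and the synchronicity, all at the transition state. On the position along the path, the transition state is early in both members.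

Where the step ends, the reaction energy in electronic energy between the separate, relaxed molecules of the two sides at ωB97M-V/def2-TZVP//B3LYP-D3(BJ)/def2-SVP in the gas phase for the methyl member, -50.1 kcal/mol, is higher than that for the methylsulfonyl member, -52.6 kcal/mol. Read at the level of the geometries, the barrier in electronic energy above the separated molecules at B3LYP-D3(BJ)/def2-SVP in the gas phase for the methylsulfonyl member, 6.0 kcal/mol, is lower than that for the methyl member, 8.5 kcal/mol.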